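`CC(C)O/[CH:4]=[CH:1]/[CH2:9][S:5][C:7]#[N:3]`

Notes to self, structures before anything else. C4 carries the isopropoxy group through its oxygen and is double-bonded to C1. C1 is joined to the methylene carbon C9, C9 to the sulfur S5, and S5 to the cyano carbon C7, which is triple-bonded to N3. The step as drawn: `CC(C)O/[CH:4]=[CH:1]/[CH2:9][S:5][C:7]#[N:3]>>CC(C)O[C@H:4]([CH:1]=[CH2:9])[N:3]=[C:7]=[S:5]`.

As drawn, from left to right, this step is a [3,3]-sigmatropic rearrangement of an allylic cyanate or thiocyanate to an isocyanate or isothiocyanate.

Reading the two sides against each other: N3-C4 forms and S5-C9 breaks. C1-C4 drops to a single bond, while C9-C1 and C7-S5 each rise to a double bond. N3-C7 goes from triple as drawn to double as drawn. The reacting atoms form a ring of six atoms at the transition state.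

The forecaster reasoned that the allyl fragment would take on partial cationic character and that the other fragment would carry partial negative charge. The forecaster expected the oxygen on C4 to donate a lone pair into that charge and bring the barrier down. It also reasoned that the electron-rich enol ether double bond would favour bond formation at C4 early on.

For the reaction energy, the forecaster reasoned that an isothiocyanate should be inherently more stable than a thiocyanate. It argued that the conjugation of oxygen with C4-C1 would be lost and would offset part of that gain. It reasoned that oxygen and nitrogen sharing C4 would recover some stabilisation. The forecaster concluded that the step would be clearly exothermic.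

Now, how high is the climb? One convention for all of this: unless something else is named, barriers are counted from the reactant at its lowest located minimum and given in electronic energy, in the gas phase, at ωB97M-V/def2-TZVP//B3LYP-D3(BJ)/def2-SVP. The calculation finds a barrier that comes to 17.9 kcal/mol above the reactant at its lowest located minimum, in electronic energy at ωB97M-V/def2-TZVP//B3LYP-D3(BJ)/def2-SVP in the gas phase. The blind forecast of 20.0 kcal/mol for the barrier in electronic energy above the reactant at its lowest located minimum at ωB97M-V/def2-TZVP//B3LYP-D3(BJ)/def2-SVP in the gas phase proved 2.1 kcal/mol too high.

Next, the kind of energy, step by step. Zero-point energy brings a barrier that comes to 17.5 kcal/mol above the reactant at its lowest located minimum, in electronic energy with zero-point energy at ωB97M-V/def2-TZVP//B3LYP-D3(BJ)/def2-SVP in the gas phase. Enthalpy gives a barrier that comes to 17.2 kcal/mol above the reactant at its lowest located minimum, in enthalpy at ωB97M-V/def2-TZVP//B3LYP-D3(BJ)/def2-SVP in the gas phase. The free energy of activation is the difference in Gibbs free energy between the saddle point and the reactant at a given temperature and standard state. Here that quantity comes out as a barrier that comes to 18.1 kcal/mol above the reactant at its lowest located minimum, in free energy (harmonic, 1 atm) at ωB97M-V/def2-TZVP//B3LYP-D3(BJ)/def2-SVP in the gas phase. The Grimme treatment of low modes yields a barrier that comes to 17.9 kcal/mol above the reactant at its lowest located minimum, in free energy (low modes after Grimme, 1 atm) at ωB97M-V/def2-TZVP//B3LYP-D3(BJ)/def2-SVP in the gas phase. Changing the standard state yields a barrier that comes to 18.1 kcal/mol above the reactant at its lowest located minimum, in free energy (harmonic, 1 M) at ωB97M-V/def2-TZVP//B3LYP-D3(BJ)/def2-SVP in the gas phase. With both changes in place, the entry is a barrier that comes to 17.9 kcal/mol above the reactant at its lowest located minimum, in free energy (low modes after Grimme, 1 M) at ωB97M-V/def2-TZVP//B3LYP-D3(BJ)/def2-SVP in the gas phase.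

What do other levels give on these structures? On the geometries optimised at B3LYP-D3(BJ)/def2-SVP, the saddle point's and those of the minima on both sides, the barrier in electronic energy above the reactant at its lowest located minimum in the gas phase comes to 10.8 kcal/mol at B3LYP-D3(BJ)/def2-SVP, 11.2 kcal/mol at B3LYP-D3(BJ)/def2-TZVP, 17.8 kcal/mol at ωB97X-D/def2-TZVP and 17.9 kcal/mol at ωB97M-V/def2-TZVP. Against the geometry's own level, from B3LYP-D3(BJ)/def2-SVP to B3LYP-D3(BJ)/def2-TZVP//B3LYP-D3(BJ)/def2-SVP the barrier, counted from the reactant at its lowest located minimum, moves by 0.4 kcal/mol: the two values count as about the same; both barriers are in electronic energy in the gas phase. From B3LYP-D3(BJ)/def2-SVP to ωB97X-D/def2-TZVP//B3LYP-D3(BJ)/def2-SVP the barrier, counted from the reactant at its lowest located minimum, rises by 7.0 kcal/mol; both barriers are in electronic energy in the gas phase.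

Last, where the step leads. The path ends with a reaction energy of -0.3 kcal/mol between the minima at the two ends of the path, in electronic energy at ωB97M-V/def2-TZVP//B3LYP-D3(BJ)/def2-SVP in the gas phase. Its endpoints also show a reaction energy of -5.4 kcal/mol between the minima at the two ends of the path, in electronic energy at B3LYP-D3(BJ)/def2-SVP in the gas phase. The separate count has a reaction energy of -1.0 kcal/mol between the reactant and the product, each at its lowest located minimum, in electronic energy at ωB97M-V/def2-TZVP//B3LYP-D3(BJ)/def2-SVP in the gas phase. The blind forecast of -12.0 kcal/mol for the reaction energy in electronic energy between the reactant and the product, each at its lowest located minimum at ωB97M-V/def2-TZVP//B3LYP-D3(BJ)/def2-SVP in the gas phase proved 11.0 kcal/mol too low.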